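`Brc1ccc(/[CH:5]=[CH:1]/[CH2:8][O:6][CH:2]=[CH2:3])cc1>>Brc1ccc([C@@H:5]([CH2:3][CH:2]=[O:6])[CH:1]=[CH2:8])cc1`

`N#CC/[CH:5]=[CH:1]/[CH2:8][O:6][CH:2]=[CH2:3]>>N#CC[C@@H:5]([CH2:3][CH:2]=[O:6])[CH:1]=[CH2:8]`

Taken from left to right as drawn, the one reaction is a Claisen-type [3,3]-sigmatropic rearrangement of an allyl vinyl or allyl aryl ether, sulfide or amine and so is the other.

The same six labelled atoms take part in both reactions, in the sequence C5, C1, C8, O6, C2, C3. On the left-hand side of each stands an open-chain ether: O6 joins C2, the inner carbon of a vinyl unit ending in C3, to C8, the methylene carbon of an allyl unit whose double bond is C1-C5. On the right-hand side of each stands an aldehyde that also carries a terminal vinyl unit, and the ether link is gone. The right-hand side has one bond that the left-hand side lacks: C3-C5, a new carbon-carbon bond. The bond O6-C8 is lost. C2-O6 rises to a double bond, the carbonyl of the aldehyde, and C8-C1 rises to a double bond, while C3-C2 drops to a single bond and C1-C5 drops to a single bond. The one group that is changed sits on C5: a 4-bromophenyl group in the 4-bromophenyl member, a cyanomethyl group in the cyanomethyl member. C5 is itself an atom whose bonds change. On the left-hand side the group stands directly on this alkene carbon; on the right-hand side it stands directly on the same carbon, now joined to C1 and C3 by single bonds and bearing one hydrogen.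

Reactants and products keep the structures optimised at B3LYP-D3(BJ)/def2-SVP, at whichever level their energy is computed; reaction energies are ranked with their signs, the more negative being the lower, and not ranked at 1.0 kcal/mol or less apart; the four reaction energies are electronic energies, computed for the gas phase; right-hand side less left-hand side, taken between the reactant and the product, each at its lowest located minimum: that is either member's reaction energy.

At B3LYP-D3(BJ)/def2-SVP, -12.0 kcal/mol is computed as the reaction energy of the 4-bromophenyl member, -17.5 kcal/mol as that of the cyanomethyl member, so that the cyanomethyl member lies 5.5 kcal/mol lower.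

The 4-bromophenyl member has a reaction energy of -14.4 kcal/mol at ωB97M-V/def2-TZVP, the cyanomethyl member one of -18.1 kcal/mol: the cyanomethyl member is lower in reaction energy by 3.7 kcal/mol.

The difference, the cyanomethyl member's reaction energy less the 4-bromophenyl member's, is what a formal exchange would cost or give: the cyanomethyl member's reaction forwards together with the 4-bromophenyl member's backwards.

The step from B3LYP-D3(BJ)/def2-SVP to ωB97M-V/def2-TZVP changes the reaction energy of the 4-bromophenyl member by -2.4 kcal/mol and that of the cyanomethyl member by -0.6 kcal/mol; the difference reads -5.5 kcal/mol at B3LYP-D3(BJ)/def2-SVP and -3.7 kcal/mol at ωB97M-V/def2-TZVP and so changes by 1.8 kcal/mol.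

In this class, where 1,459 pairs of 1,490 reactions are counted, a reaction energy shifts by 1.1 kcal/mol in the median, a difference by 0.7 kcal/mol (sizes only); eight in ten differences change by 1.5 kcal/mol at most; 1,071 pairs can be ranked at B3LYP-D3(BJ)/def2-SVP, and at ωB97M-V/def2-TZVP the ranking is unchanged in 929, reversed in 1 and lost, as too close, in 141; that count includes this pair.

If the pair is a new one of this class, estimate the difference at ωB97M-V/def2-TZVP by the one at B3LYP-D3(BJ)/def2-SVP; eight times out of ten the two lie within 1.5 kcal/mol; the lower member stays the lower in 929 of 1,071 pairs that can be ranked; single reaction energies are shifted more, but less than twice as much: 1.1 kcal/mol against 0.7 kcal/mol in the median; agreement between the two settings is counted; the accuracy of either level is a separate matter.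

In this pair the difference changes by 1.8 kcal/mol, outside the rule's 1.5 kcal/mol; the ranking is the same both times: the cyanomethyl member lies lower at B3LYP-D3(BJ)/def2-SVP and at ωB97M-V/def2-TZVP.

How often such an estimate holds was counted on some computed cases of the class; for further cases it may hold less often.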